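A: Let us be clear about what the forecaster could see. It had the reactant `C[C:3](O)([CH2:8]O)[NH:4][CH:6]=[O:5]`, the three products `[C-]#[O+]`, `[H]/N=C(/C)O` and `CO`, the bonds that change, and the method. It had no geometry of the saddle point and no energy.

B: Read the drawn structures for me.

A: The formyl group hangs on N4 through C6, and C6 carries H6. N4 is bonded to C3, and C3 carries the hydroxymethyl carbon C8. In the products the former H6 sits on C8, which gives methanol. So C8-H6 forms. C6-H6 breaks, C3-C8 breaks and N4-C6 breaks. C6 and O5 leave as carbon monoxide, with C6-O5 rising to a triple bond, and C3-N4 rises to a double bond.

B: What did the forecaster make of the cost?

A: The forecaster reasoned that the hydrogen would have to travel across a small ring of atoms with poor alignment. It thought that cutting the amide bond and a carbon-carbon bond in one motion should demand a great deal of energy, and that the leaving fragments would pay back only part of it. It therefore expected a very high barrier.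

B: And the place of the saddle point?

A: The forecaster argued that the breaking bonds would have to be largely gone before the one new bond could be complete, so it expected a late transition state. It pictured C6-H6 as considerably stretched, since the hydrogen should by then be moving over to C8. It expected N4-C6 to be much longer than an amide bond, with carbon monoxide thought to be separating.

B: Then to the optimised structures. Where does the hydrogen stand?

A: The starting geometry has C6-H6 measuring 1.12 Å at the reactant end of the path. The saddle point has C6-H6 measuring 1.38 Å at the transition state, beside C8-H6 measuring 1.41 Å. The forecast of 1.45 Å for C6-H6 came out 0.07 Å too long, which counts as a hit.

B: What does the motion at the saddle point look like?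

A: The vibrational analysis yields a single imaginary frequency of 1475i cm-1. Within that mode, of the stretching of the four forming and breaking bonds in the imaginary mode, C8-H6 makes up 54%, and of the stretching of the four forming and breaking bonds in the imaginary mode, C6-H6 makes up 45%.

B: Now the amide bond.

A: In the reactant minimum the calculation has N4-C6 measuring 1.37 Å at the reactant end of the path. At the top of the path it finds N4-C6 measuring 1.55 Å at the transition state. For this distance, the forecast of 1.95 Å for N4-C6 came out 0.40 Å too long.

B: And the carbon-carbon bond?

A: It starts with C3-C8 measuring 1.54 Å at the reactant end of the path, and the saddle point shows C3-C8 measuring 2.42 Å at the transition state.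

B: Lengths of different bonds are hard to set side by side. Is there a common scale?

A: Bond orders, with one convention: charges are IAO charges and bond orders are Wiberg bond orders in the IAO basis, at B3LYP-D3(BJ)/def2-SVP. On that scale the bond order of C3-C8 at the transition state, 0.28, is smaller than that of N4-C6, 0.86. In terms of progress, C3-C8 stands at 71% of its change in bond order at the transition state, whereas N4-C6 stands at 30% of its change in bond order.

B: The two bonds to H6?

A: C6-H6 stands at 46% of its change in bond order, and C6-H6 and C8-H6 are about equally far along at the transition state. The bond that becomes the imine is C3-N4 with a bond order of 1.29 at the transition state.

B: Does C8 change in charge?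

A: The population analysis puts -0.05 e on C8 at the reactant end of the path and -0.25 e on C8 at the transition state.

B: How far along is the whole set?

A: The four forming and breaking bonds have made 48% of their change in bond order on average. Concerning the position of the saddle point, the blind forecast that the transition state would be late does not hold: the saddle point is central.

B: That leaves the energies. State the convention.

A: Here the level is ωB97M-V/def2-TZVP//B3LYP-D3(BJ)/def2-SVP in the gas phase and the energies are given in electronic energy, unless something else is named; a barrier is counted from the minimum at the reactant end of the path. The fragmentation comes with a reaction energy of 16.5 kcal/mol in electronic energy between the minima at the two ends of the path at ωB97M-V/def2-TZVP//B3LYP-D3(BJ)/def2-SVP in the gas phase.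

B: And the height?

A: The climb to the saddle point is a 91.6 kcal/mol barrier in electronic energy above the minimum at the reactant end of the path at ωB97M-V/def2-TZVP//B3LYP-D3(BJ)/def2-SVP in the gas phase. As to that height, the blind forecast of 75.0 kcal/mol for the barrier in electronic energy above the minimum at the reactant end of the path at ωB97M-V/def2-TZVP//B3LYP-D3(BJ)/def2-SVP in the gas phase came out 16.6 kcal/mol too low.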